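In `CC(=O)O/[CH:7]=[CH:3]\[CH:9]=[CH:5]/[CH:6]=[CH2:4]>>CC(=O)O[C@H:7]1[CH2:4][CH:6]=[CH:5][CH:9]=[CH:3]1`, the bond to be made is C4-C7, and no bond is broken outright. As drawn, from left to right, this step is a 6 pi electrocyclic ring closure.

The reactant is an enol acetate built on a conjugated triene, an open chain of six carbons that runs C7, C3, C9, C5, C6, C4. Its three double bonds are drawn at C3-C7, C5-C9 and C4-C6, and the two links between them, C9-C3 and C6-C5, are drawn single. The two ends of the chain differ. C4 is a terminal methylene carbon, with two hydrogens and no substituent. C7 bears one hydrogen and the oxygen of the acetoxy group. The interior carbons C3, C9, C5 and C6 each bear one hydrogen and no substituent. Across C5-C9 the drawn configuration is cis, with C3 and C6 on the same side. Across C3-C7 it is also cis, with the acetoxy oxygen and C9 on the same side.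

The two ends of the chain, C4 and C7, are the atoms that join. In the same step, C3-C7, C5-C9 and C4-C6 each drop to a single bond, and C9-C3 and C6-C5 each rise to a double bond. No bond of the acetoxy group is among those that change. The product is a cyclohexadiene, a six-membered carbocycle closed by the new bond, in which C4 is now a ring methylene and C7 a ring stereocentre bearing hydrogen and the acetoxy group.

Barriers from the reactant at its lowest located minimum, in electronic energy, in the gas phase, on geometries optimised at B3LYP-D3(BJ)/def2-SVP. This step's barrier is 33.9 kcal/mol at B3LYP-D3(BJ)/def2-SVP and 34.9 kcal/mol at ωB97M-V/def2-TZVP: it moves by +1.0 kcal/mol. Of its class 171 steps are computed alike: for them that move has a median of +1.8 kcal/mol, and eight of ten lie between +1.0 kcal/mol and +3.1 kcal/mol: this step lies at the lower edge of that span. In eight of ten or more of these steps the class's median, added to the barrier at B3LYP-D3(BJ)/def2-SVP, gave the barrier at ωB97M-V/def2-TZVP to within 1.3 kcal/mol: on a next step of the class computed alike allow for that much. For this step the sum is 35.7 kcal/mol and the barrier at ωB97M-V/def2-TZVP 34.9 kcal/mol: 0.8 kcal/mol apart, within the allowance.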